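`C/[CH:5]=[C:9](/C)N=[C:6]=[CH2:3].[H][H]`

We have three bonds to make, C5-Ha, C3-Hb and C9-C6, and one to break, Ha-Hb. C3-C6 drops to a single bond, and C9-C5 drops to a single bond, all in the same step. Let us put the partners on the board: `[CH2:3]=[C:6]=N/[C:9](C)=[CH:5]\C` and the hydrogen molecule, `[H][H]`. Reading along the chain, C5 carries a methyl group and is doubly bonded to C9. C9 carries a second methyl group and the nitrogen, the nitrogen is doubly bonded to C6, and C6 is doubly bonded to the methylene end, C3. The hydrogen molecule delivers one atom to each end of this chain, one to C5 and the other to C3. C9 and C6 are both joined to the nitrogen, so the new C9-C6 bond closes a three-membered ring, and we arrive at `C[CH2:5][C:9]1(C)N=[C:6]1[CH3:3]`. C5 now belongs to an ethyl group on C9, and C3 is a methyl group on C6.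

At the saddle point, the reacting atoms form a ring of six atoms. We locate that saddle point and the minima on both sides at B3LYP-D3(BJ)/def2-SVP in the gas phase, and every other level here is a single point on those geometries. How high does the saddle point stand, and how far does that number differ from level to level? Unless something else is named, an energy here is an electronic energy at B3LYP-D3(BJ)/def2-SVP in the gas phase, and a barrier is counted from the separated molecules. For our step, the calculation gives a barrier of 54.7 kcal/mol in electronic energy above the separated molecules at B3LYP-D3(BJ)/def2-SVP in the gas phase.

Now we turn to a second level on the same geometries. That level yields a barrier of 59.4 kcal/mol in electronic energy above the separated molecules at B3LYP/def2-SVP//B3LYP-D3(BJ)/def2-SVP in the gas phase. What is the dispersion term's own share in this barrier, and which way does it go? At B3LYP-D3(BJ)/def2-SVP, in electronic energy, the D3(BJ) dispersion term lowers the barrier, counted from the separated molecules, by 4.7 kcal/mol.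

Two levels remain on our list, each with another functional and another basis set. We take the first and find a barrier of 57.9 kcal/mol in electronic energy above the separated molecules at M06-2X/def2-TZVP//B3LYP-D3(BJ)/def2-SVP in the gas phase. What is the shift against the level of the geometry? Going from B3LYP-D3(BJ)/def2-SVP to M06-2X/def2-TZVP//B3LYP-D3(BJ)/def2-SVP, in electronic energy in the gas phase, raises the barrier, counted from the separated molecules, by 3.2 kcal/mol. The remaining level brings us to a barrier of 56.9 kcal/mol in electronic energy above the separated molecules at ωB97M-V/def2-TZVP//B3LYP-D3(BJ)/def2-SVP in the gas phase. We ask the same question once more, and going from B3LYP-D3(BJ)/def2-SVP to ωB97M-V/def2-TZVP//B3LYP-D3(BJ)/def2-SVP, in electronic energy in the gas phase, raises the barrier, counted from the separated molecules, by 2.2 kcal/mol.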